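On seeing the two structures, the forecaster thought that the cyano group on each molecule would make both of them electron-poor. Before we follow that thought, what are you looking at?

The step drawn here, read from left to right, is a Diels-Alder reaction.

Partner A is `N#C[C:2]1=[CH:5]C[CH:3]=[CH:9]1`, which bears C2, C3, C5 and C9, and partner B is `[CH2:7]=[CH:8]C#N`, which bears C7 and C8.

Read the drawing with me. Partner A is a five-membered ring. C5 is double-bonded to C2, C2 is joined to C9, and C9 is double-bonded to C3. A methylene carbon links C5 and C3, and the cyano group stands on C2. Partner B has its double bond between C7 and C8, and its cyano group stands on C8. Which bonds must change? Two bonds form, C5-C7 and C3-C8. In the same step, C2-C9 rises to a double bond. C5-C2, C9-C3 and C7-C8 each drop to a single bond. At the transition state the reacting atoms form a ring of six atoms, and the shape is endo.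

What should such a step cost? The forecaster reasoned that the cyano group on C2 would weaken the diene as a donor. It also reasoned that this group would pull the frontier orbitals of the two partners apart in energy. The barrier should then be noticeably higher than for the same ring without that group. The forecaster assumed that the distortion of both partners would add to the cost. It also reasoned that the entropy lost in bringing two molecules together would add to it.

And the two new bonds, how should they compare? The forecaster reasoned that C8 could stabilise a partial charge or radical character through its cyano group. It expected C3-C8 to be the longer bond at the transition state, with C7 closing on C5 more tightly. The forecaster judged that C5, next to the cyano-bearing C2, would be the more electron-poor end of the diene. That should temper the ordering without reversing it. What would the saddle point look like? The forecaster concluded that both bonds would still be far from their final lengths and that the transition state would be early.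

Now leave the forecast and open the calculation. The level is ωB97M-V/def2-TZVP//B3LYP-D3(BJ)/def2-SVP in the gas phase and the energies are given in free energy (harmonic, 1 atm), unless something else is named; a barrier is counted from the separated molecules. The path runs in one stage, and the saddle point has a single imaginary frequency of 463i cm-1.

How high is the climb? The barrier in free energy (harmonic, 1 atm) above the separated molecules in the gas phase, always with the saddle point and the minima on both sides as optimised at B3LYP-D3(BJ)/def2-SVP, comes to 24.0 kcal/mol at B3LYP-D3(BJ)/def2-SVP, 27.4 kcal/mol at M06-2X/6-311+G(d,p), 26.1 kcal/mol at M06-2X/6-31G(d), 21.4 kcal/mol at PBE0-D3(BJ)/def2-SVP and 29.9 kcal/mol at ωB97M-V/def2-TZVP. The blind forecast of 27.0 kcal/mol for the barrier in free energy (harmonic, 1 atm) above the separated molecules at ωB97M-V/def2-TZVP//B3LYP-D3(BJ)/def2-SVP in the gas phase was 2.9 kcal/mol too low.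

And the step as a whole? The calculation gives a reaction energy of -12.4 kcal/mol in free energy (harmonic, 1 atm) between the separate, relaxed molecules of the two sides at ωB97M-V/def2-TZVP//B3LYP-D3(BJ)/def2-SVP in the gas phase.

Does the surrounding medium matter? Going from the gas phase to the SMD (solvation model based on density) continuum model of toluene at B3LYP-D3(BJ)/def2-SVP, in electronic energy, moves the barrier, counted from the separated molecules, by 0.5 kcal/mol, which counts as about the same. Going from the gas phase to the SMD (solvation model based on density) continuum model of acetonitrile at B3LYP-D3(BJ)/def2-SVP, in electronic energy, moves the barrier, counted from the separated molecules, by 0.8 kcal/mol, which counts as about the same.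

One convention now, for everything that comes next: by bond order is meant the Wiberg bond order in the IAO basis, by charge the IAO charge, at B3LYP-D3(BJ)/def2-SVP.

Take the frontier orbitals of the two partners. You can set the HOMO of partner A at -6.8 eV at B3LYP-D3(BJ)/def2-SVP beside the LUMO of partner B at -1.8 eV at B3LYP-D3(BJ)/def2-SVP. The gap from the HOMO of partner B to the LUMO of partner A at B3LYP-D3(BJ)/def2-SVP, 6.3 eV, is larger than the gap from the HOMO of partner A to the LUMO of partner B at B3LYP-D3(BJ)/def2-SVP, 5.0 eV. How much charge has crossed at the saddle point? Partner A has given up 0.10 e of charge at the transition state, and partner B has taken up 0.10 e of charge at the transition state.

Turn to the geometry, one new bond at a time. The optimised saddle point has C5-C7 measuring 2.07 Å at the transition state, against C5-C7 measuring 1.56 Å at the product end of the path. The blind forecast of 2.15 Å for C5-C7 at the transition state was 0.08 Å too long, which counts as a hit.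

Now the other new bond. Here you find C3-C8 measuring 2.45 Å, against C3-C8 measuring 1.58 Å at the product end of the path. The blind forecast of 2.30 Å for C3-C8 at the transition state was 0.15 Å too short, which counts as a hit.

What does the motion over the saddle look like? C5-C7 makes up 72% of the stretching of the two forming bonds in the imaginary mode, and C3-C8 makes up 28% of the stretching of the two forming bonds in the imaginary mode.

Last question: how far have the bonds come? Inside partner A the computed structure has a bond order of 1.33 for C2-C9 at the transition state, a bond order of 1.33 for C5-C2 and a bond order of 1.51 for C9-C3. Partner B shows a bond order of 1.43 for C7-C8. Between the partners you read a bond order of 0.46 for C5-C7 and a bond order of 0.25 for C3-C8. C5-C7 stands at 47% of its change in bond order, and C3-C8 stands at 27% of its change in bond order. On average the two forming bonds stand at 37% of their change in bond order. The blind forecast that the transition state would be early holds: the saddle point is early.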